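`C[C:7](C)=[S+:8][O-:6].CC(=O)O[C:3]1=[CH:4]CCC1`

Two bonds have to be made in this step, C7-C3 and O6-C4, and the reaction as drawn is `C[C:7](C)=[S+:8][O-:6].CC(=O)O[C:3]1=[CH:4]CCC1>>CC(=O)O[C@@:3]12CCC[C@@H:4]1[O:6][S:8][C:7]2(C)C`. No drawn bond breaks outright. C3-C4 drops to a single bond, and C7-S8 drops to a single bond as well.

On the left stands a small sulfur compound: C7 carries two methyl groups and a double bond to S8, S8 carries the formal positive charge, and O6 on sulfur carries the formal negative charge. Its partner is a cyclopentene with an acetoxy group on C3, and C4, the other end of the double bond, carries one hydrogen. On the right, C3 and C4 are shared by two rings: the old carbon ring and a new ring running C3, C4, O6, S8, C7. S8 and O6 have lost their formal charges there. C7 ends up bonded to C3, so the carbon with the two methyl groups stands next to the carbon with the acetoxy group.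

The step drawn here, read from left to right, is a 1,3-dipolar cycloaddition of a sulfine (a thiocarbonyl oxide) to an alkene. The group on the reacting carbon of the ring sits under the dipole's middle atom, and the ring that holds the reacting double bond points away from that atom.

What I want from the calculation is a plain account of those two new bonds and the height of the pass between the two ends. One convention comes along with the energies: unless something else is named, an energy here is an electronic energy at B3LYP-D3(BJ)/def2-SVP in the gas phase, and a barrier is counted from the complex of the two partners. Likewise, the charges are IAO charges and the bond orders are of Wiberg's kind, in the IAO basis.

Watch C7-C3 and O6-C4: at 25% of the stretch of the path in which the bonds change the electronic energy at B3LYP-D3(BJ)/def2-SVP in the gas phase is 19.0 kcal/mol above the complex of the two partners, with C7-C3 at 2.53 Å (bond order 0.15), O6-C4 at 2.31 Å (0.16). Where does the transition state lie? The transition state comes at 43% of the stretch of the path in which the bonds change. How high is that pass? It stands as a barrier in electronic energy above the complex of the two partners at B3LYP-D3(BJ)/def2-SVP in the gas phase that comes to 22.1 kcal/mol. Beside it stands a barrier in electronic energy above the complex of the two partners at ωB97M-V/def2-TZVP//B3LYP-D3(BJ)/def2-SVP in the gas phase that comes to 29.3 kcal/mol.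

How far have the bond changes come at the transition state? Judged by how far the bond changes have come at the transition state, 35% on average (under 40% early, over 60% late), the transition state is early; the per cent of the stretch says where it lies on the way, which is another measure. Which of C7-C3 and O6-C4 has come further there? C7-C3 and O6-C4 are about equally far along at the transition state. Do the two change together along the path, or one after the other? Along the path C7-C3 and O6-C4 change together. Taken bond by bond, C7-C3 reaches half of its change at 53% of the stretch of the path in which the bonds change, and O6-C4 reaches half of its change at 55% of that stretch. The path has a single stage.

Look again at C7-C3 and O6-C4: at 98% of the stretch of the path in which the bonds change the electronic energy at B3LYP-D3(BJ)/def2-SVP in the gas phase is 18.0 kcal/mol below the complex of the two partners, with C7-C3 at 1.73 Å (bond order 0.89), O6-C4 at 1.55 Å (0.89). The point at 98% of that stretch is not the path's end: its energy stands 12.6 kcal/mol above the minimum at the product end of the path. The calculation finds a reaction energy of -30.6 kcal/mol in electronic energy between the minima at the two ends of the path at B3LYP-D3(BJ)/def2-SVP in the gas phase. The def2-SVP basis is too small for the bonds of oxidised sulfur. With the geometries unchanged, a better level, ωB97M-V/def2-TZVP, gives this step a reaction energy of -27.8 kcal/mol.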